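Which bonds change between which atoms in the step `Fc1cccc(/[CH:5]=[CH:8]/[CH2:9][B:4]2OCCO2)c1>>Fc1cccc([C@H:5]([CH:8]=[CH2:9])[B:4]2OCCO2)c1`, and how high is its barrier?

The reactant `Fc1cccc(/[CH:5]=[CH:8]/[CH2:9][B:4]2OCCO2)c1` holds a chain of three carbon atoms, C5, C8 and C9, with the boron atom B4 on C9. C5 bears a meta-fluorophenyl group and one hydrogen, and a double bond joins it to C8. C8 bears one hydrogen and is joined by a single bond to C9. C9 is a methylene carbon, and its two hydrogens and B4 complete its bonds. The aryl group and C9 stand trans across the double bond between C5 and C8. The fluorine sits on the aromatic ring, meta to the ring carbon that bears C5. The boron atom belongs to a five-membered ring, made up of the boron, two oxygen atoms and two methylene carbons, and both oxygen atoms are bonded directly to the boron.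

As drawn, from left to right, this step is a 1,3-borotropic shift of an allylboron compound.

One molecule enters as drawn and one leaves, and the two are isomers. B4-C5 forms and B4-C9 breaks, so the boron changes its carbon partner from one end of the chain to the other. C9-C8 rises to a double bond, and C8-C5 drops to a single bond. The chain itself stays in one piece, with C8 bonded to C5 and to C9 on both sides of the arrow. No hydrogen changes its atom, and the aromatic ring and the boron ring keep all their bonds.

In the product `Fc1cccc([C@H:5]([CH:8]=[CH2:9])[B:4]2OCCO2)c1`, C5 is a new stereocentre, drawn with one configuration, and it now bears the aryl group, the boron ring, a vinyl group and one hydrogen. C9 is now a terminal methylene carbon.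

In this class one molecule passes through the saddle point; level, geometries and harmonic frequencies: B3LYP-D3(BJ)/def2-SVP; an ideal gas, 298.15 K, 1 atm; barriers count from the reactant at its lowest located minimum. From electronic to Gibbs free energy a barrier adds three changes: zero-point energy, thermal enthalpy, and entropy times minus the temperature. This reaction's barrier: 41.9 kcal/mol in electronic energy, 44.6 kcal/mol in free energy; the correction is +2.7 kcal/mol. By itself the entropy term is +4.4 kcal/mol: on one molecule's way to the saddle point, translation and nearly all rotation stay as they were. 131 reactions of the class are counted: their median correction is +2.8 kcal/mol, and four of five run from +1.4 kcal/mol to +4.1 kcal/mol; here it lies inside that range. For a further reaction of the class: its electronic barrier plus 2.8 kcal/mol, margin 1.4 kcal/mol: enough in at least four of five counted reactions. This reaction's own sum, 44.7 kcal/mol, misses the computed 44.6 kcal/mol by 0.1 kcal/mol: inside the margin.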